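Start with the drawing, `CC[C:5]1=[CH:2][S:3][C@H:8]1C>>CC/[C:5]([CH:2]=[S:3])=[CH:8]\C`, and ask what sits where. The reactant holds a ring of four atoms, one of them sulfur. An ethyl group sits on C5, a methyl group and a hydrogen sit on C8, a hydrogen sits on C2, and S3 carries no group beyond its two ring bonds. S3-C8 breaks, which opens the ring. S3-C2 rises to a double bond, C5-C8 rises to a double bond, and C2-C5 drops to a single bond.

As drawn, from left to right, this step is a four-electron ring opening of a 2H-thiete.

What has to be known next? How high does the saddle point stand above the reactant, and does one saddle point carry one barrier or several? Which kind of energy is quoted, and from which level?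

A number needs a convention: what follows is electronic energy at ωB97M-V/def2-TZVP on geometries from B3LYP-D3(BJ)/def2-SVP in the gas phase, with each barrier counted from the reactant at its lowest located minimum, wherever nothing else is named. The calculation then finds a 28.7 kcal/mol barrier in electronic energy above the reactant at its lowest located minimum at ωB97M-V/def2-TZVP//B3LYP-D3(BJ)/def2-SVP in the gas phase.

What changes once zero-point energy enters? That correction yields a 27.4 kcal/mol barrier in electronic energy with zero-point energy above the reactant at its lowest located minimum at ωB97M-V/def2-TZVP//B3LYP-D3(BJ)/def2-SVP in the gas phase. The enthalpy of activation is the difference in enthalpy between the transition state and the reactant. Here it comes to a 27.4 kcal/mol barrier in enthalpy above the reactant at its lowest located minimum at ωB97M-V/def2-TZVP//B3LYP-D3(BJ)/def2-SVP in the gas phase. And free energy? The harmonic treatment yields a 27.0 kcal/mol barrier in free energy (harmonic, 1 atm) above the reactant at its lowest located minimum at ωB97M-V/def2-TZVP//B3LYP-D3(BJ)/def2-SVP in the gas phase. What of the low modes? The treatment of the low modes yields a 27.1 kcal/mol barrier in free energy (low modes after Grimme, 1 atm) above the reactant at its lowest located minimum at ωB97M-V/def2-TZVP//B3LYP-D3(BJ)/def2-SVP in the gas phase. What of the standard state? For the harmonic treatment, that choice yields a 27.0 kcal/mol barrier in free energy (harmonic, 1 M) above the reactant at its lowest located minimum at ωB97M-V/def2-TZVP//B3LYP-D3(BJ)/def2-SVP in the gas phase. For the low-mode treatment, the same choice yields a 27.1 kcal/mol barrier in free energy (low modes after Grimme, 1 M) above the reactant at its lowest located minimum at ωB97M-V/def2-TZVP//B3LYP-D3(BJ)/def2-SVP in the gas phase.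

What does a change of method give on the same geometries? The barrier in electronic energy above the reactant at its lowest located minimum in the gas phase, always with the saddle point and the minima on both sides as optimised at B3LYP-D3(BJ)/def2-SVP, comes to 22.9 kcal/mol at B3LYP-D3(BJ)/def2-SVP, 22.7 kcal/mol at B3LYP-D3(BJ)/def2-TZVP, 28.2 kcal/mol at M06-2X/6-31G(d), 28.4 kcal/mol at ωB97X-D/def2-SVP and 28.7 kcal/mol at ωB97M-V/def2-TZVP. How far does each stand from the level of the geometries? Set against B3LYP-D3(BJ)/def2-SVP, B3LYP-D3(BJ)/def2-TZVP//B3LYP-D3(BJ)/def2-SVP moves the barrier, counted from the reactant at its lowest located minimum, by 0.2 kcal/mol: the two values count as about the same; both barriers are in electronic energy in the gas phase. Next, set against B3LYP-D3(BJ)/def2-SVP, M06-2X/6-31G(d)//B3LYP-D3(BJ)/def2-SVP raises the barrier, counted from the reactant at its lowest located minimum, by 5.3 kcal/mol; both barriers are in electronic energy in the gas phase. Last, set against B3LYP-D3(BJ)/def2-SVP, ωB97X-D/def2-SVP//B3LYP-D3(BJ)/def2-SVP raises the barrier, counted from the reactant at its lowest located minimum, by 5.5 kcal/mol; both barriers are in electronic energy in the gas phase.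

Where does the step lead? The ring opening comes with a reaction energy of -0.7 kcal/mol in electronic energy between the minima at the two ends of the path at ωB97M-V/def2-TZVP//B3LYP-D3(BJ)/def2-SVP in the gas phase. The calculation also has a reaction energy of -6.3 kcal/mol in electronic energy between the minima at the two ends of the path at B3LYP-D3(BJ)/def2-SVP in the gas phase.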